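`C[C:8]([O:1][CH2:9][C:5](c1ccc(F)cc1)=[CH2:3])=[S:2]`

Six atoms make up the ring in which the bonds change: O1, C9, C5, C3, S2 and C8. The reaction as drawn is `C[C:8]([O:1][CH2:9][C:5](c1ccc(F)cc1)=[CH2:3])=[S:2]>>C[C:8](=[O:1])[S:2][CH2:3][C:5](c1ccc(F)cc1)=[CH2:9]`. C5 carries the fluorinated benzene ring and C8 carries the methyl group. Reading the two sides against each other, S2-C3 forms and O1-C9 breaks. C8-O1 rises to a double bond, and so does C9-C5, while S2-C8 and C5-C3 each drop to a single bond. At the saddle point these six atoms lie roughly as in the chair form of cyclohexane, not as in its boat form. The step drawn here, read from left to right, is a concerted [3,3] rearrangement of an O-allylic thiono compound to the S-allylic thiolo compound.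

How high above the reactant does this saddle point stand? What follows is electronic energy at ωB97M-V/def2-TZVP on geometries from B3LYP-D3(BJ)/def2-SVP in the gas phase wherever nothing else is named, with each barrier counted from the reactant at its lowest located minimum. The calculation finds a barrier of 33.7 kcal/mol in electronic energy above the reactant at its lowest located minimum at ωB97M-V/def2-TZVP//B3LYP-D3(BJ)/def2-SVP in the gas phase.

What becomes of that figure when the bare electronic energy gives way to the other kinds of energy? The opening move along this ladder brings a barrier of 31.8 kcal/mol in electronic energy with zero-point energy above the reactant at its lowest located minimum at ωB97M-V/def2-TZVP//B3LYP-D3(BJ)/def2-SVP in the gas phase. The next rung stands at a barrier of 31.7 kcal/mol in enthalpy above the reactant at its lowest located minimum at ωB97M-V/def2-TZVP//B3LYP-D3(BJ)/def2-SVP in the gas phase.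

The free energy of activation is the difference in Gibbs free energy between the saddle point and the reactant, the quantity that enters the rate of a step in transition-state theory. For this step, the harmonic treatment gives a barrier of 32.3 kcal/mol in free energy (harmonic, 1 atm) above the reactant at its lowest located minimum at ωB97M-V/def2-TZVP//B3LYP-D3(BJ)/def2-SVP in the gas phase. The other treatment of the low modes gives a barrier of 32.1 kcal/mol in free energy (low modes after Grimme, 1 atm) above the reactant at its lowest located minimum at ωB97M-V/def2-TZVP//B3LYP-D3(BJ)/def2-SVP in the gas phase. The standard state is the last thing to vary along this ladder. The harmonic treatment then comes to a barrier of 32.3 kcal/mol in free energy (harmonic, 1 M) above the reactant at its lowest located minimum at ωB97M-V/def2-TZVP//B3LYP-D3(BJ)/def2-SVP in the gas phase, and the other treatment comes to a barrier of 32.1 kcal/mol in free energy (low modes after Grimme, 1 M) above the reactant at its lowest located minimum at ωB97M-V/def2-TZVP//B3LYP-D3(BJ)/def2-SVP in the gas phase.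

Now hold the geometries as they are and vary the level: what does the barrier come to then? On the geometries optimised at B3LYP-D3(BJ)/def2-SVP, the saddle point's and those of the minima on both sides, the barrier in electronic energy above the reactant at its lowest located minimum in the gas phase comes to 29.5 kcal/mol at B3LYP-D3(BJ)/def2-SVP, 28.3 kcal/mol at B3LYP-D3(BJ)/6-31G(d), 28.0 kcal/mol at B3LYP-D3(BJ)/def2-TZVP and 33.7 kcal/mol at ωB97M-V/def2-TZVP. Two of these levels can also be read against the one that supplied the geometries. Set against B3LYP-D3(BJ)/def2-SVP, B3LYP-D3(BJ)/6-31G(d)//B3LYP-D3(BJ)/def2-SVP lowers the barrier, counted from the reactant at its lowest located minimum, by 1.2 kcal/mol, both in electronic energy in the gas phase. Set against B3LYP-D3(BJ)/def2-SVP, B3LYP-D3(BJ)/def2-TZVP//B3LYP-D3(BJ)/def2-SVP lowers the barrier, counted from the reactant at its lowest located minimum, by 1.5 kcal/mol, both in electronic energy in the gas phase.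

Where does the step lead once the chair is passed? The atoms arrive at the thiolo compound `C=C(CSC(C)=O)c1ccc(F)cc1`. The step shows a -11.6 kcal/mol reaction energy in electronic energy between the minima at the two ends of the path at B3LYP-D3(BJ)/def2-SVP in the gas phase. The calculation also has a -13.6 kcal/mol reaction energy in electronic energy between the minima at the two ends of the path at ωB97M-V/def2-TZVP//B3LYP-D3(BJ)/def2-SVP in the gas phase.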